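Two bonds have to be broken in `O=[c:3]1[o:7][c:8](-c2ccccc2)[n:1][n:5]1C(F)F>>O=[C:3]=[O:7].FC(F)[N-:5][N+:1]#[C:8]c1ccccc1`, C8-O7 and N5-C3, and no bond has to be made between atoms that start apart. The step drawn here, read from left to right, is a loss of carbon dioxide from a 1,3,4-oxadiazol-2(3H)-one to a nitrile imine.

The reactant holds a five-membered ring. Its atoms run C3, O7, C8, N1, N5, and N5 is joined back to C3. C3 is the ring's carbonyl carbon: it carries an oxygen outside the ring by a double bond, with O7 on one side and N5 on the other. C8 stands between O7 and N1 and carries an unsubstituted phenyl group. N1 carries no substituent, and in a drawing with localised bonds it has a double bond to C8. N5 carries a difluoromethyl group, one carbon with two fluorines and one hydrogen. The two ring nitrogens are bonded to each other, and that nitrogen-nitrogen bond stays in place through the step, as do the phenyl group on C8 and the difluoromethyl group on N5.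

One molecule goes in and two come out, and the ring is gone. C3 leaves with O7 and the carbonyl oxygen as carbon dioxide, in which C3-O7 rises to a double bond. The other product is an open chain of C8, N1 and N5: C8-N1 is drawn as a triple bond, N1 bears a formal positive charge, and N5, now bonded only to N1 and the difluoromethyl carbon, bears a formal negative charge.

Counted from the reactant at its lowest located minimum: electronic energies, gas phase, geometries from B3LYP-D3(BJ)/def2-SVP throughout. This step's barrier reads 49.8 kcal/mol at B3LYP-D3(BJ)/def2-SVP and 54.6 kcal/mol at ωB97M-V/def2-TZVP, a move by +4.8 kcal/mol. Of its class 82 steps are computed alike: for them that move has a median of +5.6 kcal/mol, and eight of ten lie between +5.0 kcal/mol and +6.7 kcal/mol: this step lies under the lower end of that span. Add the class's median to a barrier at B3LYP-D3(BJ)/def2-SVP: in eight of ten or more of these steps the sum lay within 1.1 kcal/mol of the barrier at ωB97M-V/def2-TZVP; on a next step of the class allow for as much. For this step too the sum came within the allowance: 55.4 kcal/mol, 0.8 kcal/mol from its barrier at ωB97M-V/def2-TZVP; that allowance is the span's longer side: a step can lie beyond the nearer end of the span and within the allowance; with nothing added the two barriers lie 4.8 kcal/mol apart; this step is itself among the 82 steps counted.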